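Student: How high is the barrier for this step, and what is its reaction energy?

The problem as it is set is this. The hydrazine-bearing amide and the imine combine to one molecule: `N[C:1](=O)[CH2:4][NH:8]N.[NH:7]=[CH2:3]>>N[C:1](=O)[N:8](N)[CH2:4][CH2:3][NH2:7]`. What barrier does the calculation give, and what reaction energy? The saddle point and the energies are the RGD1 data set's: electronic energies at B3LYP-D3/TZVP in the gas phase, each side as the set optimised it, each molecule on its own. The set assigned the saddle point to this reaction with a trained classifier and reports no path followed from it at a DFT level. Bond orders (Wiberg, IAO basis) and IAO charges are ours, at B3LYP-D3(BJ)/def2-SVP on the set's geometries.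

Begin with the drawn structures. In the reactant, C4 carries the carbamoyl carbon C1 and is bonded to N8, which carries H8 and an amino group. In the product, C1 sits on N8, C4 is bonded to the imine carbon C3, and the former H8 sits on N7. C4-C3, N8-C1 and N7-H8 are new bonds, while C4-C1 and N8-H8 are lost. At the transition state the reacting atoms form a ring of six atoms.

How costly should this be? The forecaster reasoned that breaking a carbon-carbon single bond with no catalyst and shifting an acyl group to a neighbouring atom would be expensive. It reasoned that the lone pair on N8, the carbonyl group and the basic imine nitrogen could give only some relief. The forecaster expected C4-C1 to be strongly stretched, since the migrating carbon should sit between origin and destination. The forecaster argued that protonating the imine would activate C3 and would make N8 nucleophilic toward C1, so it expected H8 to lie close to N7.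

Now the heavy-atom bond. The optimised saddle point has C4-C1 at 1.73 Å at the transition state and a bond order of 0.56 for C4-C1. The forecast of 2.00 Å for C4-C1 is 0.27 Å longer than the calculated value. For the proton, the same structure shows N7-H8 at 1.06 Å. On that distance: the forecast of 1.15 Å for N7-H8 is 0.09 Å longer than the calculated value and counts as a hit. Comparing the two changes, at the transition state, C4-C1 is less advanced than N7-H8.

The energies come next. The calculation finds a barrier above the separate reactants that comes to 74.7 kcal/mol. As to its height, the blind forecast of 78.0 kcal/mol for the barrier lies 3.3 kcal/mol over the calculated value. The step has a -30.1 kcal/mol reaction energy. The way back has a reverse barrier of 104.8 kcal/mol above the product.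

In short: a barrier of 74.7 kcal/mol above the separate reactants at B3LYP-D3/TZVP; a reaction energy of -30.1 kcal/mol at B3LYP-D3/TZVP.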